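Start with what the forecaster could see, and what it could not. It had the two structures, `[H]/N=C(\C#N)OCC` and `[C-]#[N+]C(=N)OCC`, the list of bonds that change, and the kind of energy that was asked for. It had no geometry of the saddle point and no energy at all. You are in the same position for the next few minutes, so look at the labelled reaction: `[H]/N=[C:9](/OCC)[C:7]#[N:5]>>CCO[C:9](=N)[N+:5]#[C-:7]`.

What can you read off the drawing? C9 is the carbon that carries the ethoxy group and the imine nitrogen. In the reactant it is joined to C7, the carbon of the cyano group. In the product it is joined to N5, and C7 stands at the open end with a formal negative charge, N5 with a formal positive one. So C9-C7 breaks and C9-N5 forms, and no second molecule takes part. How many atoms are in play? Three: C9, C7 and N5, and at the transition state they make a three-membered ring.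

Now the forecast. The forecaster pictured C9 bridging the cyano group side-on as it passes from C7 to N5. It reasoned that a strong carbon-carbon bond would have to be given up before the new carbon-nitrogen bond could pay for it. It thought that the bridged arrangement would bend the cyano fragment at a cost. The forecaster held that the ethoxy group and the imine nitrogen on the migrating carbon could spread some charge, and that this should take something off the barrier. It expected the product to lie above the reactant, and it guessed the barrier by adding that climb to the cost of the bridge. From the same climb the forecaster concluded that the transition state should be late. It expected the breaking bond to be stretched beyond a normal single bond, and it expected the forming bond to be the shorter of the two.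

What does the calculation give? Begin with the geometry. The path starts with C9-C7 at 1.46 Å at the reactant end of the path and finishes with C9-N5 at 1.40 Å at the product end of the path. Between them, the saddle point shows lengths of 1.80 Å for C9-N5 and 1.74 Å for C9-C7 at the transition state, and it has a single imaginary frequency of 488i cm-1. As for the course of the change, along the path the bonds change in one stage.

How far have the bonds come at that point? A word on the measure: the bond orders are of Wiberg's kind, in the IAO basis and the charges are IAO charges, at B3LYP-D3(BJ)/def2-SVP. The calculation gives a bond order of 0.41 for C9-N5 at the transition state and a bond order of 0.53 for C9-C7. Expressed as progress, on average the two forming and breaking bonds stand at 44% of their change in bond order. The cyano fragment itself shows a bond order of 2.42 for C7-N5. And the charge on the migrating carbon? The calculation finds C9 with a charge of 0.33 e at the reactant end of the path, then C9 with a charge of 0.44 e at the transition state.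

Now you need energies, and a convention for them: unless something else is named, an energy here is an electronic energy at ωB97M-V/def2-TZVP on geometries from B3LYP-D3(BJ)/def2-SVP in the gas phase, and a barrier is counted from the minimum at the reactant end of the path. The calculation gives a reaction energy of 15.0 kcal/mol in electronic energy between the minima at the two ends of the path at ωB97M-V/def2-TZVP//B3LYP-D3(BJ)/def2-SVP in the gas phase. How high is the saddle point, and how does that depend on the functional? By the calculation, the same saddle point gives a barrier in electronic energy above the minimum at the reactant end of the path in the gas phase of 54.2 kcal/mol at B3LYP-D3(BJ)/def2-SVP, 49.4 kcal/mol at M06-2X/def2-TZVP and 49.0 kcal/mol at ωB97M-V/def2-TZVP.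

That leaves the guesses, one at a time. On the height: the blind forecast of 52.0 kcal/mol for the barrier in electronic energy above the minimum at the reactant end of the path at ωB97M-V/def2-TZVP//B3LYP-D3(BJ)/def2-SVP in the gas phase came out 3.0 kcal/mol too high. On the forming bond: the blind forecast of 1.82 Å for C9-N5 at the transition state came out 0.02 Å too long, which counts as a hit. On the breaking bond: the forecast of 1.95 Å for C9-C7 came out 0.21 Å too long. And on where the saddle point stands along the path: the blind forecast that the transition state would be late does not hold: the transition state is central.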